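What is the barrier of the step `COC[CH2:6]/[CH:3]=[CH:5]\[CH:2]=[CH:9]/[CH:10]=[CH2:11]>>COC/[CH:6]=[CH:3]/[CH:5]=[CH:2]\[CH:9]=[CH:10]/[CH3:11]`, and what does that number become as the kind of energy and the level of theory change?

C6 is a saturated carbon bearing H6 and the methoxymethyl group. Its neighbour C3 opens a chain of three conjugated double bonds, C3-C5, C2-C9 and C10-C11, and C11 is the unsubstituted methylene end of that chain. The H6-C6 bond breaks and the H6-C11 bond forms. C6-C3, C5-C2 and C9-C10 each rise to a double bond, while C3-C5, C2-C9 and C10-C11 each drop to a single bond. The product has a methyl group on C11, and all three of its double bonds are internal.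

The step drawn here, read from left to right, is a [1,7]-sigmatropic hydrogen shift.

The forecaster pictured a delocalized ring at the transition state with the hydrogen shared between two carbons. It reasoned that the chain would have to curl up to bring C6 and C11 close. The forecaster assumed that the lowest reactant conformer would be an extended one, and that twisting out of planarity would cost energy. The forecaster reasoned that moving alkyl substitution onto the double bonds would stabilise the conjugated system. It expected the cis inner double bonds to give some of that back, and the step should still run downhill.

One convention serves from here on: barriers are counted from the reactant at its lowest located minimum; unless something else is named they are given in electronic energy, in the gas phase, at ωB97M-V/def2-TZVP//B3LYP-D3(BJ)/def2-SVP. The calculation finds a barrier of 26.4 kcal/mol in electronic energy above the reactant at its lowest located minimum at ωB97M-V/def2-TZVP//B3LYP-D3(BJ)/def2-SVP in the gas phase. The blind forecast of 26.0 kcal/mol for the barrier in electronic energy above the reactant at its lowest located minimum at ωB97M-V/def2-TZVP//B3LYP-D3(BJ)/def2-SVP in the gas phase was 0.4 kcal/mol too low, which counts as a hit.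

Other kinds of energy come next. Zero-point energy is the vibrational energy that a molecule keeps even in its lowest quantum state. With that term the climb comes out as a barrier of 23.6 kcal/mol in electronic energy with zero-point energy above the reactant at its lowest located minimum at ωB97M-V/def2-TZVP//B3LYP-D3(BJ)/def2-SVP in the gas phase. The thermal correction brings a barrier of 22.7 kcal/mol in enthalpy above the reactant at its lowest located minimum at ωB97M-V/def2-TZVP//B3LYP-D3(BJ)/def2-SVP in the gas phase. Beyond it stands a barrier of 26.0 kcal/mol in free energy (harmonic, 1 atm) above the reactant at its lowest located minimum at ωB97M-V/def2-TZVP//B3LYP-D3(BJ)/def2-SVP in the gas phase. The other standard state gives a barrier of 26.0 kcal/mol in free energy (harmonic, 1 M) above the reactant at its lowest located minimum at ωB97M-V/def2-TZVP//B3LYP-D3(BJ)/def2-SVP in the gas phase. Treating the low modes differently yields a barrier of 25.0 kcal/mol in free energy (low modes after Grimme, 1 atm) above the reactant at its lowest located minimum at ωB97M-V/def2-TZVP//B3LYP-D3(BJ)/def2-SVP in the gas phase. With the other standard state once more, the result is a barrier of 25.0 kcal/mol in free energy (low modes after Grimme, 1 M) above the reactant at its lowest located minimum at ωB97M-V/def2-TZVP//B3LYP-D3(BJ)/def2-SVP in the gas phase.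

The level of theory is the remaining variable. On the geometries optimised at B3LYP-D3(BJ)/def2-SVP, the saddle point's and those of the minima on both sides, the barrier in electronic energy above the reactant at its lowest located minimum in the gas phase comes to 19.9 kcal/mol at B3LYP-D3(BJ)/def2-SVP, 20.3 kcal/mol at PBE0-D3(BJ)/def2-TZVP, 21.8 kcal/mol at ωB97X-D/def2-SVP and 26.4 kcal/mol at ωB97M-V/def2-TZVP. Set against B3LYP-D3(BJ)/def2-SVP, PBE0-D3(BJ)/def2-TZVP//B3LYP-D3(BJ)/def2-SVP moves the barrier, counted from the reactant at its lowest located minimum, by 0.4 kcal/mol, which counts as about the same, both in electronic energy in the gas phase. Set against B3LYP-D3(BJ)/def2-SVP, ωB97X-D/def2-SVP//B3LYP-D3(BJ)/def2-SVP raises the barrier, counted from the reactant at its lowest located minimum, by 1.9 kcal/mol, both in electronic energy in the gas phase.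

Where the step leads is the last question. One measure is a -3.7 kcal/mol reaction energy in electronic energy between the minima at the two ends of the path at B3LYP-D3(BJ)/def2-SVP in the gas phase. Another is a -2.7 kcal/mol reaction energy in electronic energy between the minima at the two ends of the path at ωB97M-V/def2-TZVP//B3LYP-D3(BJ)/def2-SVP in the gas phase. The calculation also has a -3.0 kcal/mol reaction energy in electronic energy between the separate, relaxed molecules of the two sides at ωB97M-V/def2-TZVP//B3LYP-D3(BJ)/def2-SVP in the gas phase. On the energy of the whole step, the blind forecast of -4.5 kcal/mol for the reaction energy in electronic energy between the separate, relaxed molecules of the two sides at ωB97M-V/def2-TZVP//B3LYP-D3(BJ)/def2-SVP in the gas phase was 1.5 kcal/mol too low, which counts as a hit.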